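I start with the drawing. The ethyl member is `CC[c:4]1o[cH:8][cH:3][cH:9]1.FC(F)[CH:1]=[O:5]>>CC[C@@:4]12O[C@@H:8]([CH:3]=[CH:9]1)[C@H:1](C(F)F)[O:5]2`. The chloro member is `Cl[c:4]1o[cH:8][cH:3][cH:9]1.FC(F)[CH:1]=[O:5]>>FC(F)[C@@H:1]1[C@@H:8]2O[C@@:4](Cl)([CH:9]=[CH:3]2)[O:5]1`. Both members share the aldehyde `[O:5]=[CH:1]C(F)F`, with a difluoromethyl group on its carbonyl carbon C1. The furan ring differs in one place, the group on C4. That carbon is bonded to the ring oxygen and to C9. The varied group stands directly on an atom that gains a bond. On the other side of the ring oxygen sits C8, which carries a hydrogen.

Now I read off the bonds. C8-C1 forms. C4-O5 forms. C1-O5 drops to a single bond. C8-C3 and C9-C4 drop to single bonds, and C3-C9 rises to a double bond. In the product C4 carries its group, two oxygens and C9. The transition state has a ring of six reacting atoms, exo in both members.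

What would the group on C4 do? The forecaster reasoned that the furan would supply electrons to the aldehyde. The forecaster expected the ethyl group to be a mild donor that would raise the electron density of the ring, mainly at C8. It reasoned that the ethyl group would also support a partial positive charge at C4. The forecaster thought that the chloro group would pull electron density out of the ring. The diene should then be less nucleophilic, and the forming bond at C4 should get less support. The forecaster concluded that the ethyl member would have the lower barrier and guessed a size for the gap.

What follows is electronic energy at ωB97M-V/def2-TZVP on geometries from B3LYP-D3(BJ)/def2-SVP in the gas phase, with each barrier counted from the separated molecules, wherever nothing else is named. On the direction of the effect: the blind forecast that the ethyl member would have the lower barrier holds: the barrier in electronic energy above the separated molecules at ωB97M-V/def2-TZVP//B3LYP-D3(BJ)/def2-SVP in the gas phase for the chloro member, 17.1 kcal/mol, is higher than that for the ethyl member, 14.3 kcal/mol. I commit to the difference between the members: the barrier in electronic energy above the separated molecules at ωB97M-V/def2-TZVP//B3LYP-D3(BJ)/def2-SVP in the gas phase of the chloro member lies 2.8 kcal/mol above that of the ethyl member. On the size of that gap, the blind forecast of 2.0 kcal/mol for the gap by which the ethyl member would lie below the other, both barriers taken in electronic energy above the separated molecules at ωB97M-V/def2-TZVP//B3LYP-D3(BJ)/def2-SVP in the gas phase, came out 0.8 kcal/mol too small, which counts as a hit.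

Now the transition states, one member at a time. The bond orders are of Wiberg's kind, in the IAO basis, at B3LYP-D3(BJ)/def2-SVP. The group sits on C4, and I ask about C4-O5 and C8-C1 in each member. At the transition state of the ethyl member, C8-C1 is further along than C4-O5. Now the chloro member: C8-C1 is further along than C4-O5 at the transition state of the chloro member.

Does the progress of the bonds differ between the members? The two members are about the same in the mean share of their change in bond order that the two forming bonds have made, the share of its change in bond order that C8-C1 has made, the share of its change in bond order that C4-O5 has made and the synchronicity, all at the transition state. Where does each saddle point stand on the path? The transition state is central in both members.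

I move on to where the step ends: the reaction energy in electronic energy between the separate, relaxed molecules of the two sides at ωB97M-V/def2-TZVP//B3LYP-D3(BJ)/def2-SVP in the gas phase for the ethyl member, -8.3 kcal/mol, is lower than that for the chloro member, -7.2 kcal/mol. I close on the barriers again: the barrier in electronic energy above the separated molecules at B3LYP-D3(BJ)/def2-SVP in the gas phase for the ethyl member, 12.1 kcal/mol, is lower than that for the chloro member, 14.7 kcal/mol.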